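Which bonds change in this step, and how high is its barrier?

Start with the groups that sit on the reacting atoms in the drawing: `C[C:4](=[CH2:9])[CH-:2][N+:8]#[C:7]c1ccc(C(F)(F)F)cc1>>C[C:4]1=[CH:2][N:8]=[C:7](c2ccc(C(F)(F)F)cc2)[CH2:9]1`. As drawn, from left to right, this step is a 1,5-electrocyclisation of a C-vinyl nitrile ylide.

Read the left side along its chain. C7 bears a phenyl ring that carries a trifluoromethyl group at its para position. C7 is triply bonded to N8, and N8 has the formal positive charge. N8 is singly bonded to C2, a carbon with one hydrogen and the formal negative charge. C2 is singly bonded to C4, which bears a methyl group and is doubly bonded to C9, a methylene end. C7 and C9 are the two ends of this chain of five atoms: one carries the aryl group, the other carries only its two hydrogens.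

The new bond is C7-C9, and it joins those two ends. C7-N8 drops from a triple to a double bond. C4-C9 drops to a single bond. C2-C4 rises to a double bond. The product is a neutral five-membered ring with no formal charges: C9 is now a ring methylene between C4 and C7, and C7 bears the aryl group and the ring's carbon-nitrogen double bond.

One level throughout, B3LYP-D3(BJ)/def2-SVP, gas phase, geometries and harmonic frequencies included; in this class one molecule passes through the saddle point; each barrier is taken from the reactant at its lowest located minimum. Vibrations keep half a quantum each even at absolute zero: the zero-point energy; its change on the way to the saddle point goes into the barrier. This step's barrier: 12.6 kcal/mol in electronic energy, 12.2 kcal/mol with zero-point energy; the correction is -0.4 kcal/mol. -0.5 kcal/mol is the median correction over 73 of the class's steps, and -0.6 kcal/mol to -0.3 kcal/mol holds four in five of them; the step told here lies inside that range. For a further step of the class: its electronic barrier less 0.5 kcal/mol, margin 0.2 kcal/mol: enough in at least four of five counted steps. Tried on this step: 12.6 kcal/mol with 0.5 kcal/mol taken off comes to 12.1 kcal/mol; the calculation gives 12.2 kcal/mol: 0.1 kcal/mol off, inside the margin.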